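What does the step `O[N:7]([N:5]=[O:1])[CH2:8][CH3:3]>>O[N:7]=[CH2:8].[O:1]=[N:5][CH3:3]` do to its bonds, and how high is its barrier by two methods of calculation?

The bonds to be made and broken are these: C3-N5 forms, and C8-C3 and N7-N5 break. The steps of its class are taken from two public data sets and computed anew: those in which the same pattern of bonds between the same elements forms, breaks and changes in order.

The reactant is one neutral molecule with no ring. Its centre is N7, which carries three single bonds: to C8 of an ethyl group, to a hydroxyl oxygen, and to N5 of a nitroso group. C8 is the methylene carbon of the ethyl group and bears two hydrogens beside its bonds to C3 and N7. C3 is the methyl carbon, bonded to C8 and to three hydrogens. N5 has two neighbours, N7 and O1, and O1 is a terminal oxygen, drawn with a double bond to N5 and with nothing else attached.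

The step carries the methyl group, with its three hydrogens, from C8 to N5, and the molecule comes apart at N7-N5. No hydrogen changes its atom, and the hydroxyl group stays on N7 as drawn. At the saddle point four of the five labelled atoms, C3, C8, N7 and N5, form a ring, and N5-O1 lies outside it.

Two neutral molecules result. In the oxime of formaldehyde, C8-N7 rises to a double bond, and C8 is a methylene end. In nitrosomethane, N5 bears the methyl group C3 beside O1.

Barriers from the minimum at the reactant end of the path, in electronic energy, in the gas phase, on geometries optimised at B3LYP-D3(BJ)/def2-SVP.

This step's barrier is 83.7 kcal/mol at M06-2X/def2-TZVP and 83.1 kcal/mol at ωB97M-V/def2-TZVP: it moves by -0.6 kcal/mol.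

Over 48 steps of the class, computed alike, that change has a median of -1.0 kcal/mol; its middle eight tenths run from -1.9 kcal/mol to 0.0 kcal/mol: this step lies inside that span.

For a next step of this class computed alike: add the class's median to the barrier at M06-2X/def2-TZVP and allow for 1.0 kcal/mol: in eight of ten or more of these steps the sum lay that near the barrier at ωB97M-V/def2-TZVP.

For this step the sum is 82.7 kcal/mol and the barrier at ωB97M-V/def2-TZVP 83.1 kcal/mol: 0.4 kcal/mol apart, within the allowance; without the median added the miss is 0.6 kcal/mol; this step is itself among the 48 steps counted.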